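How high is the barrier for `CC[C:7]#[N+:5][O-:3].C[C:8](C=O)=[CH2:9]>>CC[C:7]1=[N:5][O:3][CH2:9][C@@:8]1(C)C=O`, and what does its transition state look like?

The forecaster thought of a linear carbon-nitrogen-oxygen unit adding across a carbon-carbon double bond to close a five-membered ring. The step drawn here, read from left to right, is a 1,3-dipolar cycloaddition of a nitrile oxide to an alkene. Partner A is `CC[C:7]#[N+:5][O-:3]`, which bears O3, N5 and C7, and partner B is `[CH2:9]=[C:8](C)C=O`, which bears C8 and C9.

Look at the drawing with me before we touch any number. Two bonds form, C7-C8 and O3-C9, and the ring of the product `CC[C:7]1=[N:5][O:3][CH2:9][C@@:8]1(C)C=O` holds five atoms: O3, N5, C7, C8 and C9. C8-C9 drops to a single bond, and C7-N5 drops from a triple to a double bond. C7 carries an ethyl group, and C8 carries a methyl group and a formyl group. C8 ends up with four carbon neighbours.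

Now to the barrier, as a forecaster would approach it. The forecaster reasoned that the new centre at C8 would make this path more demanding than addition to a bare terminal alkene. It reasoned that the aldehyde group should make the alkene electron-poor and thus a reasonable partner for C7, mistaking that carbon for the nucleophilic end, which in a nitrile oxide is the oxygen. The forecaster judged that these two influences would balance at a single value for the barrier above the separated molecules.

Next come the lengths, again as a forecaster would picture them. The forecaster expected C7-C8 to be the shorter contact because C7 should engage first, on the same mistaken premise that C7, rather than O3, is the more nucleophilic end. It reasoned that the substituents at C8 should lengthen that contact somewhat. The forecaster expected O3-C9 to stay long since oxygen bonds should lag. The forecaster concluded that both bonds would remain distant from their final lengths. It expected an early transition state because the reaction should be strongly exothermic through the gain of two sigma bonds.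

Now we can open the calculation. What follows is electronic energy at M06-2X/def2-TZVP on geometries from B3LYP-D3(BJ)/def2-SVP in the gas phase, with each barrier counted from the separated molecules, wherever nothing else is named. Start with the height, your first question. One figure for the climb is a barrier that comes to 6.9 kcal/mol in electronic energy above the separated molecules at B3LYP-D3(BJ)/def2-SVP in the gas phase. The figure your question concerns is a barrier that comes to 13.7 kcal/mol in electronic energy above the separated molecules at M06-2X/def2-TZVP//B3LYP-D3(BJ)/def2-SVP in the gas phase. The blind forecast of 14.5 kcal/mol for the barrier in electronic energy above the separated molecules at M06-2X/def2-TZVP//B3LYP-D3(BJ)/def2-SVP in the gas phase was 0.8 kcal/mol too high, which counts as a hit. The full step comes out with a reaction energy that comes to -39.1 kcal/mol in electronic energy between the separate, relaxed molecules of the two sides at M06-2X/def2-TZVP//B3LYP-D3(BJ)/def2-SVP in the gas phase.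

What does it take to reach the top of that climb? Each molecule must be distorted, and the two pay unequally. The electronic distortion energy of partner B at B3LYP-D3(BJ)/def2-SVP in the gas phase, 5.7 kcal/mol, is smaller than that of partner A, 21.1 kcal/mol. Between the distorted partners the calculation then places an electronic interaction energy of -20.0 kcal/mol between the two distorted partners at the transition state at B3LYP-D3(BJ)/def2-SVP in the gas phase.

Now picture the two new contacts, one at a time. The optimised structure has C7-C8 at 2.25 Å at the transition state. The forecast of 2.20 Å for C7-C8 was 0.05 Å too short, which counts as a hit. Moving across the ring to the other contact, we find O3-C9 at 2.11 Å. The forecast of 2.35 Å for O3-C9 was 0.24 Å too long. The guess that C7-C8 would be the shorter contact did not hold. For scale, the finished ring brings C7-C8 at 1.54 Å at the product end of the path and O3-C9 at 1.44 Å.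

Your second question remains, the look of the transition state, and for that we need one more convention. Charges are IAO charges and bond orders are Wiberg bond orders in the IAO basis, at B3LYP-D3(BJ)/def2-SVP. Along the path the bonds change in one stage, and along the path O3-C9 and C7-C8 change together. The two new contacts show C7-C8 with a bond order of 0.27 at the transition state and O3-C9 with a bond order of 0.33. The same structure has C7-N5 with a bond order of 2.12, C8-C9 with a bond order of 1.49 and N5-O3 with a bond order of 1.36. Now for the progress of the new pair: C7-C8 has covered 28% of the way to its product bond order, and O3-C9 has covered 34% of the way to its product bond order. By this measure, the guess that C7-C8 would lead and O3-C9 lag did not hold. The two forming bonds have made 31% of their change in bond order on average. The blind forecast that the transition state would be early holds: this is an early transition state.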